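`[H]/[O+:8]=[C-:9]/[C:3](=C)[C:1](=O)O`

The bonds change within a ring of three atoms at the saddle point: C1, C3 and C9. In the reactant `[H]/[O+:8]=[C-:9]/[C:3](=C)[C:1](=O)O` the carboxylic acid carbon C1 is attached to C3, which also carries a terminal methylene group and the carbon C9. As drawn, C9 bears a formal negative charge and is doubly bonded to the protonated oxygen O8, which bears the formal positive charge. In the product `C=[C:3]=[C:9]([OH:8])[C:1](=O)O` the acid group stands on C9. The step is thus a shift of the whole acid group from one carbon to its neighbour: C1-C9 forms and C1-C3 breaks. In the drawn structures C9-O8 drops to a single bond, leaving a hydroxyl group, and C9-C3 rises to a double bond. C3 then holds two double bonds, one to the methylene carbon and one to C9, and both formal charges are gone.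

The saddle point and the minima on both sides of it were optimised at B3LYP-D3(BJ)/def2-SVP; every other level enters as a single point on those geometries. How high is the barrier for moving the acid group across, and by how much does the number move when the level changes? For what comes next, energies are given in electronic energy at B3LYP-D3(BJ)/def2-SVP in the gas phase, unless something else is named, and a barrier is counted from the minimum at the reactant end of the path.

For the migration the calculation gives a barrier of 31.4 kcal/mol in electronic energy above the minimum at the reactant end of the path at B3LYP-D3(BJ)/def2-SVP in the gas phase. The same functional stripped of its dispersion term gives a barrier of 31.0 kcal/mol in electronic energy above the minimum at the reactant end of the path at B3LYP/def2-SVP//B3LYP-D3(BJ)/def2-SVP in the gas phase. The second functional, with its own basis set, gives a barrier of 33.8 kcal/mol in electronic energy above the minimum at the reactant end of the path at ωB97M-V/def2-TZVP//B3LYP-D3(BJ)/def2-SVP in the gas phase.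

What does the step release? At the geometry's own level the calculation gives a reaction energy of -33.6 kcal/mol in electronic energy between the minima at the two ends of the path at B3LYP-D3(BJ)/def2-SVP in the gas phase. The next level yields a reaction energy of -34.1 kcal/mol in electronic energy between the minima at the two ends of the path at B3LYP/def2-SVP//B3LYP-D3(BJ)/def2-SVP in the gas phase. The third yields a reaction energy of -30.0 kcal/mol in electronic energy between the minima at the two ends of the path at ωB97M-V/def2-TZVP//B3LYP-D3(BJ)/def2-SVP in the gas phase.

Now the shifts of the barrier, in the same order of levels. According to the calculation, going from B3LYP-D3(BJ)/def2-SVP to B3LYP/def2-SVP//B3LYP-D3(BJ)/def2-SVP, in electronic energy in the gas phase, moves the barrier, counted from the minimum at the reactant end of the path, by 0.4 kcal/mol, which counts as about the same. For the other functional, going from B3LYP-D3(BJ)/def2-SVP to ωB97M-V/def2-TZVP//B3LYP-D3(BJ)/def2-SVP, in electronic energy in the gas phase, raises the barrier, counted from the minimum at the reactant end of the path, by 2.4 kcal/mol.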